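`C=CC[N+:4](=[CH2:1])[O-:6].NC(=O)[CH:3]=[CH2:2]`

Let us take this case bond by bond. Two bonds have to be made: C1-C3 forms, and O6-C2 forms. No bond is broken outright. Look at the two partners. One is `C=CC[N+:4](=[CH2:1])[O-:6]`, in which the methylene carbon C1 is doubly bonded to the positively charged N4, and N4 carries the negatively charged O6 as well as an allyl group. The second is `NC(=O)[CH:3]=[CH2:2]`, in which C3 bears the amide group and C2 is the free methylene end of the double bond. The product is `C=CC[N:4]1[CH2:1][C@H:3](C(N)=O)[CH2:2][O:6]1`.

What can you read from these drawings alone? C1 and O6 are both joined to N4, and C3 and C2 are joined to each other, so making the two new bonds closes a ring. In the product that ring has five members, and the formal charges on nitrogen and oxygen are gone. C1-N4 drops to a single bond. C3-C2 drops to a single bond. The allyl group on N4 and the amide group on C3 are carried along unchanged. In the calculation the reacting atoms form a ring of five atoms at the transition state, and its shape is endo, with the amide carbonyl group s-cis to the reacting C3-C2 double bond.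

Now the open questions. Does the path pass through one stage or through several? Where on it does the transition state lie? How long are the two new bonds there, and how high is the top?

Two conventions are needed for that. On the bonds, by bond order is meant the Wiberg bond order in the IAO basis. On the energies, barriers are counted from the complex of the two partners; unless something else is named they are given in electronic energy, in the gas phase, at B3LYP-D3(BJ)/def2-SVP.

How many stages are there? In the calculation, the path has a single stage. Where is the top? Along the computed path, the transition state comes at 51% of the stretch of the path in which the bonds change, and judged by how far the bond changes have come, the transition state is central.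

So go to that place and look at the two gaps across which the partners are joining, carbon to carbon on one side and oxygen to carbon on the opposite side. For the optimised saddle point, 51% into the stretch of the path in which the bonds change, the electronic energy at B3LYP-D3(BJ)/def2-SVP in the gas phase stands at 10.2 kcal/mol above the complex of the two partners; C1-C3 is 2.23 Å long (bond order 0.35), O6-C2 is 1.96 Å long (0.45).

How high is that as a barrier? The path's own level has a barrier in electronic energy above the complex of the two partners at B3LYP-D3(BJ)/def2-SVP in the gas phase that comes to 10.2 kcal/mol. A single-point energy on the same geometries yields a barrier in electronic energy above the complex of the two partners at ωB97M-V/def2-TZVP//B3LYP-D3(BJ)/def2-SVP in the gas phase that comes to 12.3 kcal/mol.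

When does each new bond pass the midpoint of its own change? You can take them one by one. For the carbon-carbon contact, C1-C3 reaches half of its change at 61% of the stretch of the path in which the bonds change. For the oxygen-carbon contact, O6-C2 reaches half of its change at 54% of that stretch.

What remains is the product end. Keep your eye on the same two distances and on the energy relative to the starting complex, now that the ring is all but closed. There, 99% into the stretch of the path in which the bonds change, the electronic energy at B3LYP-D3(BJ)/def2-SVP in the gas phase stands at 16.0 kcal/mol below the complex of the two partners; C1-C3 is 1.67 Å long (bond order 0.89), O6-C2 is 1.50 Å long (0.91).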